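Put yourself in the forecaster's seat, with nothing before you but two drawings. The forecaster thought at once of an alkyl shift inside one molecule, with a carbon atom handed from one neighbour to another.

Let us look at what it saw. The reactant is `C1[C:8](=[NH2+:1])[NH:3]C[C@@:10]([O-:7])([OH:2])[CH2:4]1`, a six-membered ring. C8 carries a double bond to the positively charged N1 and a single bond to the ring nitrogen N3. C10 carries the negatively charged O7 and the hydroxyl oxygen O2, and it is bonded to the methylene carbon C4. The product is `C1[C:8]([NH:3]C[C:10](=[O:7])[OH:2])([NH2:1])[CH2:4]1`. What must happen to get there? C4-C10 breaks, and C8-C4 forms. C8-N1 drops to a single bond, and C10-O7 rises to a double bond. C8, C4 and the unlabelled methylene between them now make a three-membered ring, so the six-membered ring is gone, and C10 ends as the carbon of a carboxylic acid group on an open chain. Both formal charges have vanished.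

How did the forecast run from here? The forecaster pictured O7 pushing its lone pair toward C10 and so expelling C4. It reasoned that the electron pair of the breaking bond would go to C8, and that N1 would become a neutral amine. The forecaster argued that a reactant with two separated charges should sit high in energy without a surrounding medium, and that the neutral product should lie well below it. It expected the small ring and the lost carbon-carbon bond to add some cost, but it thought that the cancelling of the charges would outweigh that cost. The barrier was therefore expected to be small. From so much driving force the forecaster inferred that the transition state should come early. It reasoned that the breaking bond would be only a little stretched there, while the new bond would still be long, because C4 should swing across to C8 only once O7 had begun to push it out.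

Now to the calculation, geometry before energy. The saddle point it finds has C8-C4 at 2.14 Å and C4-C10 at 2.22 Å at the transition state. For reference, the calculation gives C4-C10 at 1.58 Å at the reactant end of the path, and it gives C8-C4 at 1.51 Å at the product end of the path. The reacting atoms form a ring of five atoms at this point, and the path has a single stage.

How far have the bonds changed? A word on the measures: charges are IAO charges and bond orders are Wiberg bond orders in the IAO basis, at B3LYP-D3(BJ)/def2-SVP. On that footing C8-C4 stands at 28% of its change in bond order at the transition state, and C4-C10 stands at 61% of its change in bond order. Averaged, the two forming and breaking bonds have made 45% of their change in bond order on average. The calculation also gives a synchronicity of 0.64 at the transition state. And what of the migrating carbon itself? The calculation puts -0.29 e on C4 at the reactant end of the path and then -0.46 e on C4 at the transition state.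

Next the energies, and you need the convention for them: what follows is electronic energy at ωB97M-V/def2-TZVP on geometries from B3LYP-D3(BJ)/def2-SVP in the gas phase wherever nothing else is named, with each barrier counted from the minimum at the reactant end of the path. For the climb the calculation gives a 21.2 kcal/mol barrier in electronic energy above the minimum at the reactant end of the path at ωB97M-V/def2-TZVP//B3LYP-D3(BJ)/def2-SVP in the gas phase. For the whole step it gives a reaction energy of -15.7 kcal/mol in electronic energy between the minima at the two ends of the path at ωB97M-V/def2-TZVP//B3LYP-D3(BJ)/def2-SVP in the gas phase. Does the choice of method matter? You can see it here: the same saddle point gives a barrier in electronic energy above the minimum at the reactant end of the path in the gas phase of 15.0 kcal/mol at B3LYP-D3(BJ)/def2-SVP, 20.3 kcal/mol at M06-2X/def2-TZVP and 21.2 kcal/mol at ωB97M-V/def2-TZVP.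

That leaves the reckoning, item by item. On the height of the barrier, the blind forecast of 9.0 kcal/mol for the barrier in electronic energy above the minimum at the reactant end of the path at ωB97M-V/def2-TZVP//B3LYP-D3(BJ)/def2-SVP in the gas phase came out 12.2 kcal/mol too low. On the place of the saddle point along the path, the blind forecast that the transition state would be early does not hold: the transition state is central. On the forming bond, the blind forecast of 2.25 Å for C8-C4 at the transition state came out 0.11 Å too long, which counts as a hit. On the breaking bond, the forecast of 1.90 Å for C4-C10 came out 0.32 Å too short.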